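All right, the drawing comes first. `[CH:6]#[N+:8][CH2-:3].CSC1=CC(=O)[CH:4]=[CH:5]C1=O>>CSC1=CC(=O)[C@@H:4]2[CH2:3][N:8]=[CH:6][C@@H:5]2C1=O` I take the left partner atom by atom. C6 is a terminal carbon with one hydrogen, and a triple bond joins it to N8. N8 carries the formal positive charge and has no hydrogen. C3 is the methylene end on N8, and it carries the formal negative charge. Now the right partner. It is a six-membered ring with two carbonyl groups. C4 and C5 are neighbours in that ring, joined by a double bond, and each bears one hydrogen. Each of them also stands next to a carbonyl carbon. The carbonyl carbon next to C5 is bonded to the ring carbon that bears the methylthio group. The carbonyl carbon next to C4 is bonded to the ring carbon that bears a hydrogen.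

The step drawn here, read from left to right, is a 1,3-dipolar cycloaddition of a nitrile ylide to an alkene.

The drawing tells me what must change. C6-C5 forms. C3-C4 forms. C5-C4 drops to a single bond, and C6-N8 drops to a double bond. The product as drawn carries a five-membered ring fused to the six-membered ring. What the drawing leaves open is how the energy and the distances run along the path. I fix my measures now. For the two new bonds, the bond orders are of Wiberg's kind, in the IAO basis. One convention for all that comes: unless the sentence names something else, read every energy as electronic energy at B3LYP-D3(BJ)/def2-SVP in the gas phase and every barrier as measured from the complex of the two partners.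

Where does the transition state lie? 29% of the stretch of the path in which the bonds change lies before the transition state. Judged by how far the bond changes have come at the transition state, 20% on average (under 40% early, over 60% late), the transition state is early; the per cent of the stretch says where it lies on the way, which is another measure.

How high does it stand? The climb comes out as a 3.2 kcal/mol barrier in electronic energy above the complex of the two partners at B3LYP-D3(BJ)/def2-SVP in the gas phase. Beside it, the calculation also gives a 3.7 kcal/mol barrier in electronic energy above the complex of the two partners at ωB97M-V/def2-TZVP//B3LYP-D3(BJ)/def2-SVP in the gas phase. The path has a single stage.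

I turn to the atoms now. What do C6-C5 and C3-C4 measure along the path? Once 48% of the stretch of the path in which the bonds change lies behind, the electronic energy at B3LYP-D3(BJ)/def2-SVP in the gas phase has come to 0.6 kcal/mol below the complex of the two partners; C6-C5 measures 2.18 Å (bond order 0.42), C3-C4 measures 2.28 Å (0.43). C5 and C4 stay joined in the ring, and I keep my eye on C6-C5 and C3-C4. Once 96% of that stretch lies behind, the energy has come to -48.5 kcal/mol; C6-C5 measures 1.62 Å (bond order 0.91), C3-C4 measures 1.72 Å (0.89). The path goes on beyond the point at 96% of that stretch: the energy there is still 9.0 kcal/mol above the minimum at the product end of the path. For the whole step, the calculation finds a reaction energy that comes to -57.5 kcal/mol in electronic energy between the minima at the two ends of the path at B3LYP-D3(BJ)/def2-SVP in the gas phase. For steps of this kind the more reliable ωB97M-V/def2-TZVP puts the reaction energy about 8 kcal/mol lower than B3LYP-D3(BJ)/def2-SVP does, which would make it about -66 kcal/mol for this step.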